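One molecule in, one molecule out: `N/[C:4]([C:7](O)=[CH2:8])=[CH:6]\O>>N[C:4]1=[C:7](O)[CH2:8][C@H:6]1O`. This step is classed by the bonds that change in it: a carbon-carbon bond forms, a carbon-carbon single bond becomes a double bond and two carbon-carbon double bonds become single bonds; the other members are steps that start from one molecule, taken from a public data set and computed anew, that share this pattern. The sorting looks at the changing bonds and at which of them share an atom, at nothing beyond in the molecule; the members hold up to 10 non-hydrogen atoms.

Groups on the reactant, `[CH2:8]=[C:7](O)/[C:4](N)=[CH:6]/O`, as drawn: it is a diene, an open chain of four carbons running C8, C7, C4, C6, with double bonds C7-C8 and C4-C6 joined through the single bond C7-C4. C8 is a plain methylene end carrying two hydrogens. C7, next to it, carries a hydroxyl group; that half of the chain is an enol. C4 carries an amino group. C6, the other chain end, carries a hydroxyl group and one hydrogen, and across C4-C6 the amino group and this hydroxyl group are drawn cis. There are no other carbons and no other groups in the molecule.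

In the step, the two chain ends meet: C6-C8 forms as a new single bond. C7-C8 drops to a single bond, C4-C6 drops to a single bond, and C7-C4 rises to a double bond. At the saddle point the reacting atoms form a ring of four atoms. The product, `N[C:4]1=[C:7](O)[CH2:8][C@H:6]1O`, is a cyclobutene, and C6, bearing its hydroxyl group and hydrogen, is now a stereocentre.

Counted from the minimum at the reactant end of the path: electronic energies, gas phase, geometries from B3LYP-D3(BJ)/def2-SVP throughout. From M06-2X/def2-TZVP to ωB97M-V/def2-TZVP this step's barrier goes from 41.3 kcal/mol to 40.2 kcal/mol: by -1.1 kcal/mol. Over 388 steps of the class, computed alike, that change has a median of -1.5 kcal/mol; its middle eight tenths run from -1.9 kcal/mol to -1.1 kcal/mol: this step lies at the upper edge of that span. In eight of ten or more of these steps the class's median, added to the barrier at M06-2X/def2-TZVP, gave the barrier at ωB97M-V/def2-TZVP to within 0.4 kcal/mol: on a next step of the class computed alike allow for that much. On this step itself the barrier at M06-2X/def2-TZVP lies 1.1 kcal/mol from the one at ωB97M-V/def2-TZVP; the median added brings it to 39.8 kcal/mol, 0.4 kcal/mol away: within the allowance. This step is itself among the 388 steps counted.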